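Let us begin with what stands on the board: `CC[C:5](C)=[N+:9]=[N-:7].C/[CH:2]=[CH:6]\OC(F)(F)F>>CC[C@:5]1(C)[N:9]=[N:7][C@@H:2](C)[C@H:6]1OC(F)(F)F`. On the left partner, C5 carries an ethyl group and a methyl group and has no hydrogen of its own. It is joined by a double bond to N9, the central nitrogen, which bears the formal positive charge, and N9 is joined in turn to the terminal nitrogen N7, which bears the formal negative charge. On the right partner, the two carbons of the double bond each carry one hydrogen: C2 also holds a methyl group, and C6 holds the oxygen of the trifluoromethoxy group.

The step drawn here, read from left to right, is a 1,3-dipolar cycloaddition of a diazo compound to an alkene.

Reading across the arrow, we count two new bonds. C5-C6 forms, joining the carbon with the ethyl group to the carbon with the oxygen. N7-C2 forms, joining the terminal nitrogen to the alkene carbon with the methyl group. The drawn product has a five-membered ring, running C5, N9, N7, C2, C6 and back to C5. In that ring C5-N9 drops to a single bond, and C6-C2 drops to a single bond. The trifluoromethoxy group stays on C6, and the ethyl and methyl groups stay on C5.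

We fix our terms at this point. The setting, unless another is named: electronic energy, B3LYP-D3(BJ)/def2-SVP, the gas phase, with a barrier measured from the complex of the two partners. By bond order is meant the Wiberg bond order in the IAO basis, by charge the IAO charge.

Now we walk along the path, with our eyes on two pairs of atoms, C5 with C6 and N7 with C2. 2% of the way along the stretch of the path in which the bonds change, the electronic energy at B3LYP-D3(BJ)/def2-SVP in the gas phase lies 8.6 kcal/mol above the complex of the two partners; C5-C6 measures 2.66 Å (bond order 0.06), N7-C2 measures 2.65 Å (0.05).

Where does the transition state lie? The transition state lies at 41% of the stretch of the path in which the bonds change.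

Which distances separate C5 from C6 and N7 from C2 there? 41% of the way along the stretch of the path in which the bonds change, the electronic energy at B3LYP-D3(BJ)/def2-SVP in the gas phase lies 16.9 kcal/mol above the complex of the two partners; C5-C6 measures 2.25 Å (bond order 0.33), N7-C2 measures 2.26 Å (0.30).

How high is that saddle point? The calculation gives a barrier of 16.9 kcal/mol at B3LYP-D3(BJ)/def2-SVP in the gas phase, in electronic energy, above the complex of the two partners. Beside it stands a barrier of 17.8 kcal/mol at ωB97M-V/def2-TZVP//B3LYP-D3(BJ)/def2-SVP in the gas phase, in electronic energy, above the complex of the two partners.

How far have the bond changes come at that saddle point? Judged by how far the bond changes have come at the transition state, 33% on average (under 40% early, over 60% late), the transition state is early; the per cent of the stretch says where it lies on the way, which is another measure. Along the path the bonds change in one stage.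

We return to the same two pairs, C5 with C6 and N7 with C2. 73% of the way along the stretch of the path in which the bonds change, the electronic energy at B3LYP-D3(BJ)/def2-SVP in the gas phase lies 2.4 kcal/mol above the complex of the two partners; C5-C6 measures 1.89 Å (bond order 0.76), N7-C2 measures 1.92 Å (0.70).

The point at 73% of that stretch is not the path's end: its energy stands 31.3 kcal/mol above the minimum at the product end of the path. The computed step carries a -28.9 kcal/mol reaction energy at B3LYP-D3(BJ)/def2-SVP in the gas phase, in electronic energy, between the minima at the two ends of the path. This step's reaction energy is better taken from ωB97M-V/def2-TZVP, which on the same geometries gives -38.2 kcal/mol.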